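The drawing is `C[c:8]1[cH:4][cH:5]c(=O)o[cH:3]1.C1CC1[C:2]#[CH:7]>>C[C:8]1=[CH:4][C@@H:5]2C(=O)O[C@H:3]1[CH:7]=[C:2]2C1CC1`. On the ring, C3 carries the ring oxygen, C5 sits next to the carbonyl carbon, and C8 bears the methyl group. On the alkyne, C2 carries the cyclopropyl group and C7 carries only a hydrogen. As drawn, from left to right, this step is a Diels-Alder reaction of a 2-pyrone with an alkyne. Two new bonds form, C5-C2 and C3-C7, and C4-C8 rises to a double bond, while C2-C7 drops from a triple to a double bond and C3-C8 and C4-C5 drop to single bonds.

The forecaster reasoned that an electron-poor ring and a weakly donating cyclopropyl group would make a poor electronic match. It expected further cost from bending the linear alkyne carbons and from giving up the delocalisation of the ring. The forecaster reasoned that each of these would add to the barrier. It expected the two new sigma bonds to pay well for the two pi bonds given up. It expected the lost delocalisation and the bicyclic frame to take back a good part of that gain. The forecaster concluded that the step would release energy but not dramatically.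

Now for numbers: barriers are counted from the separated molecules; unless something else is named they are given in electronic energy, in the gas phase, at ωB97M-V/def2-TZVP//B3LYP-D3(BJ)/def2-SVP. The calculation finds a barrier of 22.5 kcal/mol in electronic energy above the separated molecules at ωB97M-V/def2-TZVP//B3LYP-D3(BJ)/def2-SVP in the gas phase. On the height of that climb, the blind forecast of 27.0 kcal/mol for the barrier in electronic energy above the separated molecules at ωB97M-V/def2-TZVP//B3LYP-D3(BJ)/def2-SVP in the gas phase was 4.5 kcal/mol too high.

Zero-point energy is the vibrational energy that a molecule keeps even at absolute zero. With that term included, the step shows a barrier of 23.1 kcal/mol in electronic energy with zero-point energy above the separated molecules at ωB97M-V/def2-TZVP//B3LYP-D3(BJ)/def2-SVP in the gas phase. Enthalpy brings a barrier of 22.7 kcal/mol in enthalpy above the separated molecules at ωB97M-V/def2-TZVP//B3LYP-D3(BJ)/def2-SVP in the gas phase. Free energy comes next, with a barrier of 35.6 kcal/mol in free energy (harmonic, 1 atm) above the separated molecules at ωB97M-V/def2-TZVP//B3LYP-D3(BJ)/def2-SVP in the gas phase. The Grimme treatment of the low modes gives a barrier of 36.3 kcal/mol in free energy (low modes after Grimme, 1 atm) above the separated molecules at ωB97M-V/def2-TZVP//B3LYP-D3(BJ)/def2-SVP in the gas phase. A change of standard state gives a barrier of 33.7 kcal/mol in free energy (harmonic, 1 M) above the separated molecules at ωB97M-V/def2-TZVP//B3LYP-D3(BJ)/def2-SVP in the gas phase. With both changes in place, the step shows a barrier of 34.4 kcal/mol in free energy (low modes after Grimme, 1 M) above the separated molecules at ωB97M-V/def2-TZVP//B3LYP-D3(BJ)/def2-SVP in the gas phase.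

Next, the geometries stay and the method changes: on the geometries optimised at B3LYP-D3(BJ)/def2-SVP, the saddle point's and those of the minima on both sides, the barrier in electronic energy above the separated molecules in the gas phase comes to 17.8 kcal/mol at B3LYP-D3(BJ)/def2-SVP, 16.6 kcal/mol at B3LYP-D3(BJ)/6-31G(d), 17.9 kcal/mol at PBE0-D3(BJ)/def2-TZVP, 21.4 kcal/mol at ωB97X-D/def2-SVP and 22.5 kcal/mol at ωB97M-V/def2-TZVP. For the first comparison, set against B3LYP-D3(BJ)/def2-SVP, B3LYP-D3(BJ)/6-31G(d)//B3LYP-D3(BJ)/def2-SVP lowers the barrier, counted from the separated molecules, by 1.2 kcal/mol, both in electronic energy in the gas phase. For the second, set against B3LYP-D3(BJ)/def2-SVP, PBE0-D3(BJ)/def2-TZVP//B3LYP-D3(BJ)/def2-SVP moves the barrier, counted from the separated molecules, by 0.1 kcal/mol, which counts as about the same, both in electronic energy in the gas phase. For the third, set against B3LYP-D3(BJ)/def2-SVP, ωB97X-D/def2-SVP//B3LYP-D3(BJ)/def2-SVP raises the barrier, counted from the separated molecules, by 3.6 kcal/mol, both in electronic energy in the gas phase.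

Going from the gas phase to a conductor-like polarizable continuum model of toluene at B3LYP-D3(BJ)/def2-SVP, in electronic energy, moves the barrier, counted from the separated molecules, by 0.7 kcal/mol, which counts as about the same. Then, going from the gas phase to a conductor-like polarizable continuum model of acetonitrile at B3LYP-D3(BJ)/def2-SVP, in electronic energy, raises the barrier, counted from the separated molecules, by 1.2 kcal/mol. Alongside it, going from the gas phase to the SMD (solvation model based on density) continuum model of acetonitrile at B3LYP-D3(BJ)/def2-SVP, in electronic energy, raises the barrier, counted from the separated molecules, by 1.2 kcal/mol.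

The path closes with a reaction energy of -35.4 kcal/mol in electronic energy between the minima at the two ends of the path at ωB97M-V/def2-TZVP//B3LYP-D3(BJ)/def2-SVP in the gas phase. The step also shows a reaction energy of -31.5 kcal/mol in electronic energy between the minima at the two ends of the path at B3LYP-D3(BJ)/def2-SVP in the gas phase. The two sides have a reaction energy of -41.1 kcal/mol in electronic energy between the separate, relaxed molecules of the two sides at ωB97M-V/def2-TZVP//B3LYP-D3(BJ)/def2-SVP in the gas phase. The blind forecast of -20.0 kcal/mol for the reaction energy in electronic energy between the separate, relaxed molecules of the two sides at ωB97M-V/def2-TZVP//B3LYP-D3(BJ)/def2-SVP in the gas phase was 21.1 kcal/mol too high.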